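`[CH2:7]=[NH+:6][CH2-:8].C[C:2](C1CCCC1)=[CH2:4]`

I have two bonds to make, C7-C4 and C8-C2, and the step as drawn is `[CH2:7]=[NH+:6][CH2-:8].C[C:2](C1CCCC1)=[CH2:4]>>C[C@@:2]1(C2CCCC2)[CH2:8][NH:6][CH2:7][CH2:4]1`. No drawn bond breaks outright. C7-N6 drops to a single bond. C4-C2 drops to a single bond.

I take the first partner: `[CH2:7]=[NH+:6][CH2-:8]`. N6 stands between C7 and C8. C7 is a methylene end, double-bonded to N6. N6 carries a hydrogen and the positive formal charge. C8 is the other methylene end, and it carries the negative formal charge. The second partner is `C[C:2](C1CCCC1)=[CH2:4]`. C2 bears a methyl group and a cyclopentyl ring. C4 is the bare methylene end of that double bond.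

So C7 has to bond to C4, and C8 has to bond to C2. That closes a ring of five atoms: C2, C8, N6, C7, C4. I check the right side: `C[C@@:2]1(C2CCCC2)[CH2:8][NH:6][CH2:7][CH2:4]1`. C2 now has four carbon neighbours: the methyl carbon, the cyclopentyl carbon, C8 and C4. N6 is a neutral ring nitrogen that keeps its hydrogen.

The step drawn here, read from left to right, is a 1,3-dipolar cycloaddition of an azomethine ylide to an alkene.

I fix my terms now. Here the level is B3LYP-D3(BJ)/def2-SVP in the gas phase, energies are told in electronic energy and a barrier is measured from the complex of the two partners, save where something else is named. The charges are IAO charges and the bond orders are of Wiberg's kind, in the IAO basis. This path runs through the endo transition state, with methyl as the reference group.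

I look at C7-C4 and C8-C2 in the calculation. Once 25% of the stretch of the path in which the bonds change lies behind, the electronic energy at B3LYP-D3(BJ)/def2-SVP in the gas phase has come to 3.6 kcal/mol above the complex of the two partners; C7-C4 measures 2.61 Å (bond order 0.17), C8-C2 measures 2.58 Å (0.16).

Where does the transition state lie? The transition state is reached at 34% of the stretch of the path in which the bonds change.

How high is that point? The calculation gives a barrier that comes to 4.1 kcal/mol above the complex of the two partners, in electronic energy at B3LYP-D3(BJ)/def2-SVP in the gas phase. Beside it stands a barrier that comes to 5.5 kcal/mol above the complex of the two partners, in electronic energy at ωB97M-V/def2-TZVP//B3LYP-D3(BJ)/def2-SVP in the gas phase.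

How far have the two new bonds come at that point? The two forming bonds have made 24% of their change in bond order at the transition state, on average: by that measure (under 40% early, over 60% late) it is early; where it lies on the way, in per cent of the stretch, is another measure.

Do C7-C4 and C8-C2 change together or one after the other? Along the path C7-C4 and C8-C2 change together. The path has a single stage.

At what point of the stretch is each new bond midway? C7-C4 is half changed at 53% of the stretch of the path in which the bonds change, and C8-C2 is half changed at 54% of that stretch.

I return to C7-C4 and C8-C2 for one more look. Once 99% of the stretch of the path in which the bonds change lies behind, the electronic energy at B3LYP-D3(BJ)/def2-SVP in the gas phase has come to 48.4 kcal/mol below the complex of the two partners; C7-C4 measures 1.69 Å (bond order 0.95), C8-C2 measures 1.72 Å (0.90). From the point at 99% of that stretch the energy has 11.9 kcal/mol yet to fall to the minimum at the product end of the path. The step has a reaction energy that comes to -60.3 kcal/mol between the minima at the two ends of the path, in electronic energy at B3LYP-D3(BJ)/def2-SVP in the gas phase.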